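Which bonds have to be made and broken in this step, `C[C:3](=[O:4])[C:6](C)(O)[C:8](C)=O>>C/[C:3]([O:4][C:8](C)=O)=[C:6](\C)O`? C8-O4 has to form and C6-C8 has to break. By its class are meant the steps of two public data sets, computed anew, that share its pattern of bonds formed, broken and changed in order between the same elements.

What is the reactant? The reactant `C[C:3](=[O:4])[C:6](C)(O)[C:8](C)=O` is a diketone with a carbon bearing no hydrogen between its two carbonyl groups. That carbon, C6, carries a methyl group and a hydroxyl group and is bonded to both carbonyl carbons, C3 and C8. C3 carries a methyl group and the doubly bonded O4. C8 carries a methyl group and a carbonyl oxygen of its own, and these make it the carbon of an acetyl group.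

What happens to that acetyl group? C6-C8 breaks and the new bond C8-O4 forms, so the acetyl group passes from C6 to O4 within one molecule.

What becomes of the carbonyl group at C3? C3-O4 drops to a single bond, and C6-C3 rises to a double bond. At the saddle point C3, C6, C8 and O4 form a ring of four atoms.

Which atoms stay out of the change? The methyl groups on C3, C6 and C8, the hydroxyl group on C6 and the carbonyl oxygen of C8 all keep their bonds, and no hydrogen changes its place. Reactant and product are isomers.

What is new in the product? The product `C[C:8](=O)[O:4]/[C:3](C)=[C:6](/C)O` is an enol acetate. Its carbon-carbon double bond joins a carbon carrying a methyl group and the hydroxyl group to a carbon carrying a methyl group and the ester oxygen O4, which now links C3 to the acetyl group.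

The geometries come from B3LYP-D3(BJ)/def2-SVP; the barriers, electronic energies in the gas phase, count from the minimum at the reactant end of the path. Between B3LYP/def2-SVP and B3LYP-D3(BJ)/def2-SVP this step's barrier moves by +0.6 kcal/mol: from 53.6 kcal/mol to 54.2 kcal/mol. Over 241 steps of the class, computed alike, that change has a median of +0.3 kcal/mol; its middle eight tenths run from -0.4 kcal/mol to +0.7 kcal/mol: this step lies inside that span. The class's median move, +0.3 kcal/mol, is small: what counts on a next step of this class computed alike is the allowance: the barrier at B3LYP/def2-SVP with the median added came within 0.7 kcal/mol of the barrier at B3LYP-D3(BJ)/def2-SVP in eight of ten or more of these steps. This step's own sum, 53.9 kcal/mol, misses its barrier at B3LYP-D3(BJ)/def2-SVP by 0.3 kcal/mol: within the allowance; with nothing added the two barriers lie 0.6 kcal/mol apart; this step is itself among the 241 steps counted.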